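`CC[C:7](=[C:6]=[O:9])[C:2](C)=[O:4].C[C:8]#[CH:5]`

The question is which bonds change in this step and how high its barrier is. An ethyl group and an acetyl group sit on C7, next to the ketene carbon C6, and a methyl group sits on C8 of the alkyne, as drawn in `CC[C:7](=[C:6]=[O:9])[C:2](C)=[O:4].C[C:8]#[CH:5]>>CC[c:7]1[c:6](=[O:9])[cH:5][c:8](C)[o:4][c:2]1C`. The step drawn here, read from left to right, is a [4+2] cycloaddition of an alpha-oxoketene with an alkyne to a 4H-pyran-4-one. In the ketene, C7 is double-bonded to C6, and C6 is double-bonded to O9. C7 is single-bonded to C2, the acetyl carbon, which bears its own methyl group and is double-bonded to O4. C5 is the terminal alkyne carbon and carries one hydrogen. Two bonds form: O4-C8 joins the acetyl oxygen to the methyl-bearing alkyne carbon, and C6-C5 joins the ketene carbon to the terminal alkyne carbon. O4-C2 drops to a single bond, C7-C6 drops to a single bond, and C2-C7 rises to a double bond. C8-C5, triple in the alkyne, is double in the product. The new ring has six members: O4, C2, C7, C6, C5 and C8. O9 stands on C6 as the carbonyl oxygen of that ring. The zero of every barrier is the separated molecules; a solvent model enters by single points alone, on the geometries optimised in the gas phase; the barriers told here are electronic energies, all at B3LYP-D3(BJ)/def2-SVP. In the gas phase this step's barrier is 16.0 kcal/mol; in a conductor-like polarizable continuum model of acetonitrile it is 18.1 kcal/mol: a change of +2.1 kcal/mol. Among the steps counted for the class, 277 in all, a median shift of +2.6 kcal/mol is found, and a span of +1.4 kcal/mol to +3.3 kcal/mol for eight of ten; this step, itself counted, lies within that span. If a further step of this class is in question, the estimate of the barrier in the conductor-like model of acetonitrile is the value in the gas phase plus 2.6 kcal/mol; the margin on that is 1.2 kcal/mol (so far does the span reach from its median); no error of a continuum model is in that margin, only the spread of the shift. Worked through for this step, 16.0 kcal/mol plus 2.6 kcal/mol equals 18.6 kcal/mol, and the calculation in the conductor-like model of acetonitrile has 18.1 kcal/mol; the two lie 0.5 kcal/mol apart, inside the margin; had nothing been added, 2.1 kcal/mol would lie between the two.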